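Both reactants are six-membered lactones, `O=[C:9]1[CH2:5][CH:7]=[CH:1][C@H:2](C2CCCC2)[O:3]1` and `O=[C:9]1[CH2:5][CH:7]=[CH:1][C@@H:2](C(F)(F)F)[O:3]1`. The group that varies sits on C2: cyclopentyl in one member, trifluoromethyl in the other. C2 is bonded to the ring oxygen O3 and to C1. C9 is the carbonyl carbon, joined to O3 and to the methylene carbon C5, and C7 and C1 carry the ring double bond. The cyclopentyl case as drawn is `O=[C:9]1[CH2:5][CH:7]=[CH:1][C@H:2](C2CCCC2)[O:3]1>>O=[C:9]=[O:3].C1CCC(/[CH:2]=[CH:1]\[CH:7]=[CH2:5])C1`. C2-O3 and C5-C9 break, and O3 and C9 leave as part of carbon dioxide. C1-C2, C5-C7 and O3-C9 rise to double bonds, and C7-C1 drops to a single bond. That puts the varied group directly on an atom with a breaking bond.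

One convention for these notes: by bond order is meant the Wiberg bond order in the IAO basis, by charge the IAO charge, at B3LYP-D3(BJ)/def2-SVP.

The forecaster reasoned that C2-O3 would break ahead of C5-C9 and leave positive charge on C2. It expected the cyclopentyl group to stabilize that charge by donation. The forecaster thought the trifluoromethyl group would destabilize it by strong inductive withdrawal and resist the stretching of C2-O3. The forecaster concluded that the cyclopentyl member would have the lower barrier. It reasoned that the transition state would be sensitive to the electronics at C2, and that a gap should come of it.

The level is ωB97M-V/def2-TZVP//B3LYP-D3(BJ)/def2-SVP in the gas phase and the energies are given in electronic energy, unless something else is named; a barrier is counted from the reactant at its lowest located minimum. On the order of the two members, the blind forecast that the cyclopentyl member would have the lower barrier holds: the barrier in electronic energy above the reactant at its lowest located minimum at ωB97M-V/def2-TZVP//B3LYP-D3(BJ)/def2-SVP in the gas phase for the trifluoromethyl member, 57.4 kcal/mol, is higher than that for the cyclopentyl member, 49.7 kcal/mol. The blind forecast of 4.0 kcal/mol for the gap by which the cyclopentyl member would lie below the other, both barriers taken in electronic energy above the reactant at its lowest located minimum at ωB97M-V/def2-TZVP//B3LYP-D3(BJ)/def2-SVP in the gas phase, came out 3.7 kcal/mol too small. In the calculation, with the group on C2 swapped, the barrier in electronic energy above the reactant at its lowest located minimum at ωB97M-V/def2-TZVP//B3LYP-D3(BJ)/def2-SVP in the gas phase of the trifluoromethyl member lies 7.7 kcal/mol above that of the cyclopentyl member.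

How far has each breaking bond come, beginning with C2-O3, the one on the carbon that carries the group? At the transition state of the cyclopentyl member, C5-C9 is less advanced than C2-O3, and at the transition state of the trifluoromethyl member, C2-O3 is further along than C5-C9. The two members are about the same in the share of its change in bond order that C5-C9 has made, the share of its change in bond order that C2-O3 has made, the charge on C5 and the charge on C9, all at the transition state. The transition state is central in both members.

Where does the step end? The reaction energy in electronic energy between the separate, relaxed molecules of the two sides at ωB97M-V/def2-TZVP//B3LYP-D3(BJ)/def2-SVP in the gas phase for the cyclopentyl member, 4.9 kcal/mol, is higher than that for the trifluoromethyl member, 3.4 kcal/mol.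

And what sits on the two ends of C2-O3 at the transition state? At the carbon end, the charge on C2 at the transition state of the cyclopentyl member, 0.07 e, is more positive than that at the transition state of the trifluoromethyl member, -0.02 e. At the oxygen end, the charge on O3 at the transition state of the trifluoromethyl member, -0.42 e, is more positive than that at the transition state of the cyclopentyl member, -0.46 e.

Does the charge on O3 at the transition state go along with the barrier here?

In this pair the lower barrier in electronic energy above the reactant at its lowest located minimum at ωB97M-V/def2-TZVP//B3LYP-D3(BJ)/def2-SVP in the gas phase goes with the more negative charge on O3 at the transition state.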